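One bond has to break in `CO[C@H:9]1[C:7](=O)[CH:8]=[C:6]1c1ccco1>>CO/[CH:9]=[C:6](\c1ccco1)[CH:8]=[C:7]=O`, namely C7-C9, and none has to form. The step drawn here, read from left to right, is an electrocyclic ring opening of a cyclobutenone to a vinylketene. The reactant holds a four-membered ring of carbon atoms. Its members run C6, C8, C7, C9 and back to C6, with a double bond between C6 and C8. C7 is the ketone carbon of the ring, bonded to C8 and C9. C9 is a stereocentre, carrying a methoxy group and one hydrogen. C6 carries a furan ring, attached through the furan carbon next to its oxygen, and C8 carries one hydrogen. With C7-C9 gone, the ring is open, and the product has an acyclic chain of four carbons in the order C9, C6, C8, C7. C7-C8 rises to a double bond, and C7 keeps its double bond to oxygen, which makes C8, C7 and that oxygen the ketene unit. C8-C6 drops to a single bond. C6-C9 rises to a double bond, and C9 is an alkene carbon in the product, with no stereocentre there. As drawn, this double bond places the methoxy group cis to the furan ring. Both levels are run on one set of geometries, from B3LYP-D3(BJ)/def2-SVP; all energies are electronic energies in the gas phase; reaction energies are differences between the reactant and the product, each at its lowest located minimum. From B3LYP-D3(BJ)/def2-SVP to B3LYP-D3(BJ)/def2-TZVP this step's reaction energy goes from -1.1 kcal/mol to -2.0 kcal/mol: a shift of -0.9 kcal/mol. For this class (919 counted steps), the shift has a median of -1.8 kcal/mol, eight of ten from -2.9 kcal/mol to -0.7 kcal/mol; this step, one of those counted, lies inside that span. Given a further step of the class, the class's rule gives its reaction energy at B3LYP-D3(BJ)/def2-TZVP as the one at B3LYP-D3(BJ)/def2-SVP less 1.8 kcal/mol, allowing 1.1 kcal/mol, as far as that span reaches from the median; that margin is on the change of level alone. Worked on this step, -1.1 kcal/mol less 1.8 kcal/mol makes -2.9 kcal/mol, where B3LYP-D3(BJ)/def2-TZVP gives -2.0 kcal/mol, a gap of 0.9 kcal/mol, inside the margin.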